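A furan ring and an ether tether sit at the two ends of the reacting chain in `c1coc(/[CH:5]=[CH:9]/[CH:1]=[CH:8]/COC[CH:3]=[CH2:2])c1>>c1coc([C@@H:5]2[CH2:2][C@H:3]3COC[C@@H:8]3[CH:1]=[CH:9]2)c1`. The step drawn here, read from left to right, is an intramolecular Diels-Alder reaction. The furan ring is attached, through the carbon next to its oxygen, to C5, one end of an open-chain diene that runs C5, C9, C1, C8. The two double bonds of this diene are C9-C5 and C8-C1, and the single bond C1-C9 joins them. Its inner carbons, C9 and C1, bear hydrogen alone. The other end, C8, bears one hydrogen and a methylene group, which connects through the ether oxygen and another methylene group to C3. C3 is the inner carbon of a vinyl group and bears one hydrogen and the tether; C2 is the methylene end of that vinyl group and bears two hydrogens. A chain of three atoms therefore links the double bond C3-C2 to the diene, and the furan is the one ring in the reactant. Two bonds form: C8-C3 joins the tether-bearing end of the diene to the inner vinyl carbon, and C5-C2 joins the furan-bearing end to the methylene end. C3-C2 drops to a single bond. C9-C5 and C8-C1 each drop to a single bond, and C1-C9 rises to a double bond. The product `[CH:9]1=[CH:1][C@H:8]2COC[C@@H:3]2[CH2:2][C@H:5]1c1ccco1` holds two new rings that share the bond C8-C3: a six-membered carbocycle with its double bond at C1-C9, and a five-membered ring that contains the ether oxygen. The furan ring is now a substituent on the ring carbon C5, and C5, C3 and C8 are stereocentres, each bearing one hydrogen. In this class one molecule passes through the saddle point; level, geometries and harmonic frequencies: B3LYP-D3(BJ)/def2-SVP, gas phase; both barriers count from the reactant at its lowest located minimum. Added here is the change in zero-point energy, the energy that a molecule's vibrations keep even at absolute zero. 23.7 kcal/mol in electronic energy, 24.3 kcal/mol with zero-point energy: a correction of +0.6 kcal/mol. 338 reactions counted for the class: a median correction of +0.8 kcal/mol, four in five between +0.4 kcal/mol and +1.1 kcal/mol. What to try on a further reaction of the class: add 0.8 kcal/mol, allow a margin of 0.4 kcal/mol; at least four cases in five stayed inside that. For this reaction the sum is 24.5 kcal/mol, the computed barrier 24.3 kcal/mol: a gap of 0.2 kcal/mol, inside the margin.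

How often such an estimate holds was counted on some computed cases of the class; for further cases it may hold less often.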